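On the left of `CCCC[N:8](C)C.[CH3:6][Br:7]>>CCCC[N+:8](C)(C)[CH3:6].[Br-:7]`, N8 carries a butyl group and two methyl groups, and C6 is a methyl carbon whose one bond to a heavy atom goes to Br7. On the right, N8 bears the butyl group and three methyl groups, one of them C6, and has a formal positive charge, while Br7 stands alone as bromide. The new bond N8-C6 forms and C6-Br7 breaks in the same step.

As drawn, from left to right, this step is a Menshutkin reaction (an amine with an alkyl halide).

What should the structures alone lead one to expect? The forecaster judged that the methyl carbon would offer the most open target for attack from the back. It thought the two methyl groups on the nitrogen would keep the approach easy. The forecaster expected bromide to leave easily because the carbon-bromine bond should be long and weak. It reasoned that charge would have to be created from two neutral partners, and that the solvent would compensate for this only in part at the transition state. For the end of the step, the forecaster reasoned that a polar medium would stabilise both ions strongly. It expected the separated ions to lie below the neutral molecules.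

How high is the climb? For the energies from here on, the level is ωB97M-V/def2-TZVP//B3LYP-D3(BJ)/ma-def2-SVP (with p functions on hydrogen) in a conductor-like polarizable continuum model of acetonitrile and the energies are given in electronic energy, unless something else is named; a barrier is counted from the separated molecules; the geometries were optimised in that medium too. The calculation finds a barrier of 9.5 kcal/mol in electronic energy above the separated molecules at ωB97M-V/def2-TZVP//B3LYP-D3(BJ)/ma-def2-SVP (with p functions on hydrogen) in a conductor-like polarizable continuum model of acetonitrile.

The blind forecast of 20.0 kcal/mol for the barrier in electronic energy above the separated molecules at ωB97M-V/def2-TZVP//B3LYP-D3(BJ)/ma-def2-SVP (with p functions on hydrogen) in a conductor-like polarizable continuum model of acetonitrile lies 10.5 kcal/mol over the calculated value.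

Where does that count begin? It begins with the two partners apart. They can also settle into a complex, a minimum at the reactant end of the path, and the count can begin there. The same saddle point then carries a barrier of 10.0 kcal/mol in electronic energy above the complex of the two partners at ωB97M-V/def2-TZVP//B3LYP-D3(BJ)/ma-def2-SVP (with p functions on hydrogen) in a conductor-like polarizable continuum model of acetonitrile.

How far apart do the two zeros lie on the structures' own footing? Counted from the complex of the two partners the barrier in electronic energy at B3LYP-D3(BJ)/ma-def2-SVP (with p functions on hydrogen) in a conductor-like polarizable continuum model of acetonitrile is 1.5 kcal/mol higher than counted from the separated molecules. One caution: in a basis of this size each partner borrows the other's basis functions once the two are close, which lowers the complex and the transition state by a few kcal/mol against the separated molecules (basis-set superposition).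

What remains when the structures stay fixed and only the method for the energy is exchanged? Four values can be set in a row for one saddle point. The barrier in electronic energy above the separated molecules in a conductor-like polarizable continuum model of acetonitrile, always with the saddle point and the minima on both sides as optimised at B3LYP-D3(BJ)/ma-def2-SVP (with p functions on hydrogen), comes to 4.0 kcal/mol at B3LYP-D3(BJ)/ma-def2-SVP (with p functions on hydrogen), 4.9 kcal/mol at B3LYP-D3(BJ)/def2-TZVP, 9.2 kcal/mol at ωB97X-D/def2-TZVP and 9.5 kcal/mol at ωB97M-V/def2-TZVP.

Where does the step lead? It ends with the cation and bromide on the right of the arrow.

The path shows a reaction energy in electronic energy between the minima at the two ends of the path at ωB97M-V/def2-TZVP//B3LYP-D3(BJ)/ma-def2-SVP (with p functions on hydrogen) in a conductor-like polarizable continuum model of acetonitrile that comes to -29.8 kcal/mol. The calculation also yields a reaction energy in electronic energy between the minima at the two ends of the path at B3LYP-D3(BJ)/ma-def2-SVP (with p functions on hydrogen) in a conductor-like polarizable continuum model of acetonitrile that comes to -31.7 kcal/mol. The step further has a reaction energy in electronic energy between the separate, relaxed molecules of the two sides at ωB97M-V/def2-TZVP//B3LYP-D3(BJ)/ma-def2-SVP (with p functions on hydrogen) in a conductor-like polarizable continuum model of acetonitrile that comes to -27.0 kcal/mol.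

The blind forecast of -15.0 kcal/mol for the reaction energy in electronic energy between the separate, relaxed molecules of the two sides at ωB97M-V/def2-TZVP//B3LYP-D3(BJ)/ma-def2-SVP (with p functions on hydrogen) in a conductor-like polarizable continuum model of acetonitrile lies 12.0 kcal/mol over the calculated value.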